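Which groups sit on the reacting atoms? In `[CH:6]#[N+:4][O-:2]`, C6 carries one hydrogen and is triply bonded to N4, and N4 bears O2. In `C[C:5]#[C:3]N(C)C`, the triple bond joins C3, which carries the dimethylamino group, to C5, which carries a methyl group.

What do these atoms do? The step as drawn is `[CH:6]#[N+:4][O-:2].CN(C)[C:3]#[C:5]C>>CN(C)[c:3]1[cH:6][n:4][o:2][c:5]1C`. The new bonds are C6-C3 and O2-C5, and the product holds a ring of five atoms.

As drawn, from left to right, this step is a 1,3-dipolar cycloaddition of a nitrile oxide to an alkyne.

How high should the climb be, judging from the structures alone? The forecaster reasoned that the dimethylamino group would push electron density through the triple bond onto C5. It reasoned that the natural pairing would then place C6 on C5 and O2 on C3. The forecaster judged the drawn orientation to be the mismatched one. It expected weaker stabilization from donor-acceptor orbital overlap than in the other orientation, and therefore a noticeably raised barrier. The forecaster assumed that two small partners would temper that penalty.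

And the overall energy? The forecaster reasoned that two pi bonds would give way to two new bonds and that an aromatic ring would form. It expected the amino group to stay conjugated with the new ring. The forecaster concluded that the step would release a great deal of energy.

How high is the saddle point? What follows is electronic energy at ωB97M-V/def2-TZVP on geometries from B3LYP-D3(BJ)/def2-SVP in the gas phase, with each barrier counted from the complex of the two partners, wherever nothing else is named. The calculation finds a 23.1 kcal/mol barrier at ωB97M-V/def2-TZVP//B3LYP-D3(BJ)/def2-SVP in the gas phase, in electronic energy, above the complex of the two partners.

The blind forecast of 12.0 kcal/mol for the barrier in electronic energy above the complex of the two partners at ωB97M-V/def2-TZVP//B3LYP-D3(BJ)/def2-SVP in the gas phase proved 11.1 kcal/mol too low.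

Does that number stay put when the energy is counted another way? Zero-point energy comes first, with a 23.8 kcal/mol barrier at ωB97M-V/def2-TZVP//B3LYP-D3(BJ)/def2-SVP in the gas phase, in electronic energy with zero-point energy, above the complex of the two partners. Enthalpy comes next, with a 22.3 kcal/mol barrier at ωB97M-V/def2-TZVP//B3LYP-D3(BJ)/def2-SVP in the gas phase, in enthalpy, above the complex of the two partners. Seen from the level of the geometries, the barrier, counted from the complex of the two partners, moves by 0.7 kcal/mol when electronic energy with zero-point energy takes the place of electronic energy at B3LYP-D3(BJ)/def2-SVP in the gas phase: the two values count as about the same. For enthalpy, the barrier, counted from the complex of the two partners, moves by 0.8 kcal/mol when enthalpy takes the place of electronic energy at B3LYP-D3(BJ)/def2-SVP in the gas phase: the two values count as about the same.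

The activation quantity that enters the rate of a step is the gap between the saddle point and the minimum it is counted from, with the thermal motion and the disorder of both counted in. The harmonic treatment yields a 27.9 kcal/mol barrier at ωB97M-V/def2-TZVP//B3LYP-D3(BJ)/def2-SVP in the gas phase, in free energy (harmonic, 1 atm), above the complex of the two partners. The other standard state yields a 27.9 kcal/mol barrier at ωB97M-V/def2-TZVP//B3LYP-D3(BJ)/def2-SVP in the gas phase, in free energy (harmonic, 1 M), above the complex of the two partners. Treating the low modes after Grimme brings a 26.1 kcal/mol barrier at ωB97M-V/def2-TZVP//B3LYP-D3(BJ)/def2-SVP in the gas phase, in free energy (low modes after Grimme, 1 atm), above the complex of the two partners. Its counterpart in the other standard state is a 26.1 kcal/mol barrier at ωB97M-V/def2-TZVP//B3LYP-D3(BJ)/def2-SVP in the gas phase, in free energy (low modes after Grimme, 1 M), above the complex of the two partners. At the level of the geometries, the barrier, counted from the complex of the two partners, rises by 4.8 kcal/mol when free energy (harmonic, 1 atm) takes the place of electronic energy at B3LYP-D3(BJ)/def2-SVP in the gas phase. With the low modes after Grimme, the barrier, counted from the complex of the two partners, rises by 3.0 kcal/mol when free energy (low modes after Grimme, 1 atm) takes the place of electronic energy at B3LYP-D3(BJ)/def2-SVP in the gas phase.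

What happens when the geometries stay and the method changes? The barrier in electronic energy above the complex of the two partners in the gas phase, always with the saddle point and the minima on both sides as optimised at B3LYP-D3(BJ)/def2-SVP, comes to 20.3 kcal/mol at B3LYP-D3(BJ)/def2-SVP, 20.6 kcal/mol at PBE0-D3(BJ)/def2-SVP, 23.6 kcal/mol at ωB97X-D/6-311+G(d,p) and 23.1 kcal/mol at ωB97M-V/def2-TZVP. Set against the starting level, going from B3LYP-D3(BJ)/def2-SVP to PBE0-D3(BJ)/def2-SVP//B3LYP-D3(BJ)/def2-SVP, in electronic energy in the gas phase, moves the barrier, counted from the complex of the two partners, by 0.3 kcal/mol: the two values count as about the same. On the same comparison, going from B3LYP-D3(BJ)/def2-SVP to ωB97X-D/6-311+G(d,p)//B3LYP-D3(BJ)/def2-SVP, in electronic energy in the gas phase, raises the barrier, counted from the complex of the two partners, by 3.3 kcal/mol.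

Where does the step lead? The path ends at `Cc1oncc1N(C)C`. The level of the geometries returns a -76.7 kcal/mol reaction energy at B3LYP-D3(BJ)/def2-SVP in the gas phase, in electronic energy, between the minima at the two ends of the path. The step ends with a -82.1 kcal/mol reaction energy at ωB97M-V/def2-TZVP//B3LYP-D3(BJ)/def2-SVP in the gas phase, in electronic energy, between the minima at the two ends of the path.

The blind forecast of -68.0 kcal/mol for the reaction energy in electronic energy between the minima at the two ends of the path at ωB97M-V/def2-TZVP//B3LYP-D3(BJ)/def2-SVP in the gas phase proved 14.1 kcal/mol too high.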